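Start with what is drawn. The reactant `C/[C:6](=[CH:4]\N)[C:9](=[O:8])O` is an open chain: C4 carries the amino group and one hydrogen, and it is double-bonded to C6. C6 carries a methyl group and the acid carbon C9. C9 bears a hydroxyl group and the carbonyl oxygen O8. The product `C[C:6]1=[C:9](O)[O:8][C@H:4]1N` is a four-membered ring made of C4, C6, C9 and O8. To get there, C4-O8 forms. Along with it, C6-C4 drops to a single bond, C9-C6 rises to a double bond, and C9-O8 drops to a single bond. The amino group stays on C4 and the hydroxyl group stays on C9, so nothing leaves the molecule and nothing is added.

What would one make of this with only the drawings in hand? The forecaster reasoned that the amino group pushes electron density through the double bond into the acid group. It reasoned that this stabilisation of the open chain would be given up on closing the ring. The product should therefore sit above the reactant in energy, and the forecaster concluded that the transition state would look like the product. The forecaster argued that the making of the new bond and the shifting of the double bonds are coupled, so that the energy should go over one maximum with nothing in between. For the height, the forecaster thought of the cost of the ring closure itself together with the lost conjugation, and it expected a large barrier.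

Now to the calculation, with two conventions stated beforehand. On energies, what follows is electronic energy at B3LYP-D3(BJ)/def2-SVP in the gas phase wherever nothing else is named, with each barrier counted from the minimum at the reactant end of the path. On bonding, the charges are IAO charges and the bond orders are of Wiberg's kind, in the IAO basis.

The thing to watch along the path is the gap between C4 and O8, the one contact that turns into a bond. Around the middle of the bond-changing stretch, at 51% of the stretch of the path in which the bonds change the electronic energy at B3LYP-D3(BJ)/def2-SVP in the gas phase is 45.7 kcal/mol above the minimum at the reactant end of the path, with C4-O8 at 2.04 Å (bond order 0.31). The next place to look is the product end of the stretch, where the ring is closing up: at 97% of that stretch the energy is 45.6 kcal/mol, with C4-O8 at 1.64 Å (bond order 0.68).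

How high is the top between the two ends? The path's own level shows a barrier in electronic energy above the minimum at the reactant end of the path at B3LYP-D3(BJ)/def2-SVP in the gas phase that comes to 46.9 kcal/mol. A single-point check on the same geometries returns a barrier in electronic energy above the minimum at the reactant end of the path at ωB97M-V/def2-TZVP//B3LYP-D3(BJ)/def2-SVP in the gas phase that comes to 44.8 kcal/mol. As for the height, the blind forecast of 38.0 kcal/mol for the barrier in electronic energy above the minimum at the reactant end of the path at B3LYP-D3(BJ)/def2-SVP in the gas phase came out 8.9 kcal/mol too low.

Where on the path does the top sit? The blind forecast that the transition state would be late holds: judged by how far the bond changes have come, the transition state is late. On the profile as a whole, the forecast that the path would run in one stage holds: the path runs in one stage.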